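In `Cc1ccc(/[N:3]=[C:9](\C)[CH-:8][N+:5]#[C:2]C)cc1>>Cc1ccc(-[n:3]2[c:2](C)[n:5][cH:8][c:9]2C)cc1`, a para-tolyl group sits on N3 and a methyl group on C9, the two ends of the imine double bond. Next to C9 stands C8, a carbon with one hydrogen and a formal negative charge. C8 is joined to N5, which bears a formal positive charge and a triple bond to C2, and C2 carries a second methyl group. Along the backbone, the five atoms N3, C9, C8, N5 and C2 run as an open chain.

What does the product look like? It has a five-membered ring holding two nitrogens and three carbons, and the tolyl group stands on one of the ring nitrogens. Round the ring the atoms run N3, C2, N5, C8, C9.

Which atoms have to meet? The two sides hold the same atoms: nothing leaves and nothing joins. N3 and C2 share no bond in the reactant and are bonded in the product, so C2-N3 is the one bond that forms. No bond breaks.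

What becomes of the bonds already there? C9-N3 drops to a single bond, and C8-C9, single in the reactant, rises to a double bond. C2-N5 drops to a double bond. Each group stays on its atom: the tolyl group on N3, the methyl groups on C9 and C2, the hydrogen on C8. The formal charges on C8 and N5 are gone in the product, which carries none.

How high is the way from chain to ring?

No structure was relaxed in a solvent: each number there rests on single points at the gas-phase geometries and is set against the gas phase; energies are electronic, at B3LYP-D3(BJ)/def2-SVP, the barrier counted from the minimum at the reactant end of the path; 0.5 kcal/mol or less counts as about the same. For this ring closure the calculation finds a barrier of 1.4 kcal/mol in the gas phase.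

The conductor-like model raises the barrier by 1.1 kcal/mol in acetonitrile and raises it by 0.6 kcal/mol in toluene. SMD raises the barrier by 1.1 kcal/mol in acetonitrile and raises it by 0.5 kcal/mol in toluene: the second counts as about the same as in the gas phase. The conductor-like model and SMD lie within 0.5 kcal/mol of each other in the barrier, for each solvent.

Charges are IAO charges. The labelled atoms are N3, the imine nitrogen bearing the tolyl group; C9, the imine carbon bearing a methyl group; C8, the carbanion carbon bearing the hydrogen; N5, the nitrilium nitrogen; and C2, the nitrilium carbon bearing a methyl group; at them C2-N3 forms, C8-C9 rises to a double bond, C9-N3 drops to a single bond and C2-N5 drops to a double bond. The labelled atoms bear about as much charge, whatever its sign, at the transition state as at the reactant end of the path. In every 100 steps computed alike whose labelled atoms bear about as much charge, signs aside, at the transition state, acetonitrile in the conductor-like model lowers the barrier in 46, raises it in 18 and leaves it about the same in 36: this step belongs to the 18 with the higher barrier; in SMD acetonitrile raises this step's barrier.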